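`N/[CH:5]=[C:2](\O)[C:8](O)=[O:7]`

I start with the bonds. C5-O7 forms. That is the one new bond, and nothing on my list breaks outright. The rest is a shuffle of the drawn double bonds. C2-C5 drops to a single bond. C8-C2 rises to a double bond. C8-O7 drops to a single bond.

Now the molecule itself. The reactant is `N/[CH:5]=[C:2](\O)[C:8](O)=[O:7]`. C5 carries the amino group and one hydrogen. C2 carries a hydroxyl group and is joined to C8. C8 is the carbon of the acid group, with its own hydroxyl group and the doubly bonded O7. I walk the chain: C5, C2, C8, O7. O7 at one end reaches C5 at the other, so a ring closes. The product is `N[CH:5]1[O:7][C:8](O)=[C:2]1O`, a ring of four atoms as drawn, with the amino group still on C5 and a hydroxyl group on each of C2 and C8.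

At the saddle point the reacting atoms form a ring of four atoms as well: C5, C2, C8 and O7. I fix that and move on.

The saddle point and the minima on both sides of it were optimised at B3LYP-D3(BJ)/def2-SVP. The two other levels are single points on those geometries.

What do I want to know? How high is the barrier? How much does the number move when the level changes? What does the ring closure cost from end to end?

I need a convention before any energy: unless something else is named, an energy here is an electronic energy at B3LYP-D3(BJ)/def2-SVP in the gas phase, and a barrier is counted from the minimum at the reactant end of the path.

The barriers come next, one level after another: the barrier in electronic energy above the minimum at the reactant end of the path in the gas phase, always with the saddle point and the minima on both sides as optimised at B3LYP-D3(BJ)/def2-SVP, comes to 55.6 kcal/mol at B3LYP-D3(BJ)/def2-SVP, 54.7 kcal/mol at M06-2X/def2-TZVP and 52.6 kcal/mol at ωB97M-V/def2-TZVP.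

Then the reaction energies, in the same order of levels. The geometry's own level yields a reaction energy in electronic energy between the minima at the two ends of the path at B3LYP-D3(BJ)/def2-SVP in the gas phase that comes to 53.6 kcal/mol. Next comes a reaction energy in electronic energy between the minima at the two ends of the path at M06-2X/def2-TZVP//B3LYP-D3(BJ)/def2-SVP in the gas phase that comes to 49.1 kcal/mol. The third entry is a reaction energy in electronic energy between the minima at the two ends of the path at ωB97M-V/def2-TZVP//B3LYP-D3(BJ)/def2-SVP in the gas phase that comes to 48.4 kcal/mol.

Now the shifts of the barrier against the geometry's own level. For the second level, in electronic energy in the gas phase, the change from B3LYP-D3(BJ)/def2-SVP to M06-2X/def2-TZVP//B3LYP-D3(BJ)/def2-SVP moves the barrier, counted from the minimum at the reactant end of the path, by 0.9 kcal/mol, which counts as about the same. For the third level, in electronic energy in the gas phase, the change from B3LYP-D3(BJ)/def2-SVP to ωB97M-V/def2-TZVP//B3LYP-D3(BJ)/def2-SVP lowers the barrier, counted from the minimum at the reactant end of the path, by 3.0 kcal/mol.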